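Notes to self on the double hydrogen shift in `CC(N)CC(N)=O`, which gives `[H]/N=C(\C)CC(N)O`. With labels the whole step is `C[CH:6](C[C:4](N)=[O:1])[NH2:8]>>[H]/[N:8]=[C:6](\C)C[CH:4](N)[OH:1]`.

Start with what the drawing shows. C6 carries a methyl group, the amine nitrogen N8, the hydrogen H6 and a methylene group. That methylene links C6 to C4, the carbon of a primary amide, which carries the oxygen O1 and an amino group of its own. N8 bears H8. So the two hydrogens that move both start at the amine end, and both finish at the amide end.

The bonds: C6-H6 breaks and C4-H6 forms, which moves H6 from carbon to carbon. N8-H8 breaks and O1-H8 forms, which moves H8 from nitrogen to oxygen. C6-N8 rises to a double bond, and C4-O1 drops to a single bond. The reacting atoms C6, H6, C4, O1, H8 and N8 form a ring of six atoms at the transition state.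

What would one say from the structures alone? The forecaster reasoned that the amide carbon should accept H6 poorly unless O1 first receives H8. It therefore expected H8 to move toward O1 at the start, and it expected the positive character built up at C4 to pull H6 across afterwards. The forecaster pictured two phases through one saddle point, with the proton shift in front. The forecaster judged the product to lie above the reactant, so it expected a late transition state. For the height, the forecaster thought of an uncatalysed transfer of hydride to an amide carbon and expected a large barrier.

Now the path itself. Conventions, said once: barriers are counted from the minimum at the reactant end of the path; unless something else is named they are given in electronic energy, in the gas phase, at B3LYP-D3(BJ)/def2-SVP; the charges are IAO charges and the bond orders are of Wiberg's kind, in the IAO basis.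

At the reactant end of the stretch, the thing to check is where H6 and H8 stand relative to their old and new partners: at 1% of the stretch of the path in which the bonds change the electronic energy at B3LYP-D3(BJ)/def2-SVP in the gas phase is 24.4 kcal/mol above the minimum at the reactant end of the path, with C4-H6 at 2.04 Å (bond order 0.02), O1-H8 at 1.75 Å (0.07), C6-H6 at 1.14 Å (0.87), N8-H8 at 1.02 Å (0.84).

Where is the top? In the calculation, the transition state lies at 50% of the stretch of the path in which the bonds change. The climb comes out as a barrier of 68.5 kcal/mol in electronic energy above the minimum at the reactant end of the path at B3LYP-D3(BJ)/def2-SVP in the gas phase. A single point on the same geometry yields a barrier of 72.8 kcal/mol in electronic energy above the minimum at the reactant end of the path at ωB97M-V/def2-TZVP//B3LYP-D3(BJ)/def2-SVP in the gas phase. On the height, the blind forecast of 48.0 kcal/mol for the barrier in electronic energy above the minimum at the reactant end of the path at B3LYP-D3(BJ)/def2-SVP in the gas phase was 20.5 kcal/mol too low. Concerning the place of the saddle point, the blind forecast that the transition state would be late does not hold: judged by how far the bond changes have come, the transition state is central.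

Next question: which hydrogen moves when? For the hydrogen on carbon, C6-H6 is half changed at 36% of the stretch of the path in which the bonds change, and C4-H6 is half changed at 47% of that stretch. For the hydrogen on nitrogen, N8-H8 is half changed at 73% of that stretch, and O1-H8 is half changed at 73% of that stretch. Along the path N8-H8 and O1-H8 change together. As to the sequence, the blind forecast that O1-H8 would change before C4-H6 along the path does not hold: along the path O1-H8 lags behind C4-H6. The forecast that the path would run in two stages does not hold: the path has a single stage.

What is left to look at is the product end, again with all four bonds to hydrogen in view: at 96% of the stretch of the path in which the bonds change the electronic energy at B3LYP-D3(BJ)/def2-SVP in the gas phase is 38.3 kcal/mol above the minimum at the reactant end of the path, with C4-H6 at 1.13 Å (bond order 0.90), O1-H8 at 1.01 Å (0.69), C6-H6 at 2.19 Å (0.01), N8-H8 at 1.59 Å (0.19).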